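How much does the barrier of this azide and alkyne cycloaddition change when I swap the group on the carbon next to the triple bond?

One position varies: the substituent on the methylene carbon attached to the alkyne. Six groups are tried there, namely ethoxy, methoxycarbonyloxy, oxazol-2-yl, 3-furyl, trifluoromethyl and trifluoromethoxy. Let us read one member closely and then compare them. The ethoxy member, as drawn, is `COC[N:7]=[N+:8]=[N-:6].CCOC[C:4]#[CH:5]>>CCOC[c:4]1[n:7](COC)[n:8][n:6][cH:5]1`. The azide `COCN=[N+]=[N-]` is common to all six, and only the alkyne partner changes.

Now follow the labels on that drawing. In every member the bonds N7-C4 and N6-C5 form. N7 is the azide nitrogen that carries the carbon chain, N6 is its terminal nitrogen, and N8 stands between them. C4 is the inner alkyne carbon, the one bonded to the methylene, and C5 is the terminal alkyne carbon with its hydrogen. The drawn product `CCOC[c:4]1[cH:5][n:6][n:8][n:7]1COC` holds a ring of five atoms, three of them nitrogen and two of them carbon. On that ring the methylene with the varied group stands on C4, beside N7.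

The varied group is attached to neither alkyne carbon: one methylene carbon lies between it and C4 in every member. The six can be sorted by the atom bonded to that methylene. Ethoxy, methoxycarbonyloxy and trifluoromethoxy join it through oxygen. Oxazol-2-yl, 3-furyl and trifluoromethyl join it through carbon. Oxazol-2-yl and 3-furyl are both rings of five atoms, and the oxazole ring is joined at the carbon between its oxygen and its nitrogen. Trifluoromethyl and trifluoromethoxy both carry three fluorines, and in trifluoromethoxy an oxygen stands between those fluorines' carbon and the methylene.

How high is each barrier? Do groups of one kind stay close together? What else changes from one member to the next?

One convention before the energies: the level is ωB97M-V/def2-TZVP//B3LYP-D3(BJ)/def2-SVP in the gas phase, the energies are given in electronic energy and a barrier is counted from the separated molecules, unless something else is named.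

Start with two of the groups joined through oxygen: the barrier in electronic energy above the separated molecules at ωB97M-V/def2-TZVP//B3LYP-D3(BJ)/def2-SVP in the gas phase for the ethoxy member, 16.4 kcal/mol, and that for the methoxycarbonyloxy member, 16.5 kcal/mol, are about the same. The two rings come next: the barrier in electronic energy above the separated molecules at ωB97M-V/def2-TZVP//B3LYP-D3(BJ)/def2-SVP in the gas phase for the oxazol-2-yl member, 17.1 kcal/mol, and that for the 3-furyl member, 17.9 kcal/mol, are about the same. The two groups with fluorine make up the remaining pair: the barrier in electronic energy above the separated molecules at ωB97M-V/def2-TZVP//B3LYP-D3(BJ)/def2-SVP in the gas phase for the trifluoromethoxy member, 16.7 kcal/mol, is lower than that for the trifluoromethyl member, 18.9 kcal/mol. The calculation gives a range of 2.5 kcal/mol between the lowest and the highest value of the barrier in electronic energy above the separated molecules at ωB97M-V/def2-TZVP//B3LYP-D3(BJ)/def2-SVP in the gas phase in the series.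

Does the reaction energy change from member to member along with the barrier? For the oxygen-joined pair from above, the step comes out with a reaction energy for the ethoxy member of -76.7 kcal/mol in electronic energy between the separate, relaxed molecules of the two sides at ωB97M-V/def2-TZVP//B3LYP-D3(BJ)/def2-SVP in the gas phase, and with a reaction energy for the methoxycarbonyloxy member of -78.4 kcal/mol in electronic energy between the separate, relaxed molecules of the two sides at ωB97M-V/def2-TZVP//B3LYP-D3(BJ)/def2-SVP in the gas phase. With the two rings the computed values are a reaction energy for the oxazol-2-yl member of -76.9 kcal/mol in electronic energy between the separate, relaxed molecules of the two sides at ωB97M-V/def2-TZVP//B3LYP-D3(BJ)/def2-SVP in the gas phase and a reaction energy for the 3-furyl member of -77.0 kcal/mol in electronic energy between the separate, relaxed molecules of the two sides at ωB97M-V/def2-TZVP//B3LYP-D3(BJ)/def2-SVP in the gas phase. The fluorine pair has a reaction energy for the trifluoromethyl member of -76.1 kcal/mol in electronic energy between the separate, relaxed molecules of the two sides at ωB97M-V/def2-TZVP//B3LYP-D3(BJ)/def2-SVP in the gas phase and a reaction energy for the trifluoromethoxy member of -77.4 kcal/mol in electronic energy between the separate, relaxed molecules of the two sides at ωB97M-V/def2-TZVP//B3LYP-D3(BJ)/def2-SVP in the gas phase.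

Next, the transition state itself. How far have the two new bonds come there? For this and for the charges below, the bond orders are of Wiberg's kind, in the IAO basis and the charges are IAO charges, at B3LYP-D3(BJ)/def2-SVP. The transition state is early in all six members. Take the ethoxy member again: N7-C4 stands at 21% of its change in bond order at the transition state of the ethoxy member, and N6-C5 stands at 23% of its change in bond order. N6-C5 and N7-C4 are about equally far along at the transition state of the ethoxy member. The trifluoromethoxy member has its own values: N7-C4 stands at 22% of its change in bond order at the transition state of the trifluoromethoxy member, and N6-C5 stands at 24% of its change in bond order. N6-C5 and N7-C4 are about equally far along at the transition state of the trifluoromethoxy member.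

Then there is the charge on C4, the alkyne carbon that carries the methylene. How does it differ among the members? The oxygen-joined pair from above has C4 with a charge of -0.04 e at the transition state of the ethoxy member and C4 with a charge of -0.03 e at the transition state of the methoxycarbonyloxy member. With the two rings the calculation finds C4 with a charge of -0.01 e at the transition state of the oxazol-2-yl member and C4 with a charge of 0.00 e at the transition state of the 3-furyl member. The fluorine pair has C4 with a charge of -0.01 e at the transition state of the trifluoromethyl member and C4 with a charge of -0.03 e at the transition state of the trifluoromethoxy member.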